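Here is the drawing, `C[C:1](/[CH:3]=[N:4]/c1ccc(-c2ccco2)cc1)=[N+:2]=[N-:5]>>C[c:1]1[cH:3][n:4](-c2ccc(-c3ccco3)cc2)[n:5][n:2]1`, and you can read the groups straight off it: a methyl group on C1, one hydrogen on C3, and on N4 a phenyl ring that carries a furan ring at its para position. As drawn, from left to right, this step is a ring closure of an alpha-diazoimine to a 1,2,3-triazole. What is the molecule on the left? Its reacting part is an open chain: C1 carries the diazo group, with N2 as the inner nitrogen and N5 as the terminal one, and C1 is also bonded to C3, the carbon of the imine, whose double bond runs to N4. Where are the charges? As drawn, N2 carries a formal plus charge and N5 a formal minus charge. And on the right? The product is drawn with no formal charges. It holds a five-membered ring of two carbons and three nitrogens. The ring atoms run C1, C3, N4, N5, N2 and back to C1. Which bond is new? N4-N5 forms, and that one bond closes the ring, joining the terminal nitrogen of the diazo group to the imine nitrogen. Which bonds are gone? None: every pair of atoms bonded on the left stands bonded on the right. With localised double bonds written into the ring, C3-C1 rises to a double bond, and N4-C3 and C1-N2 each drop to a single bond. What does N4 carry on the right? It is bonded to three atoms: C3, N5 and a carbon of the phenyl ring. N5 and N2 each have two ring neighbours and carry no substituent. The comparison is of electronic energies in the gas phase; only the level of the energy changes: the geometries are those of B3LYP-D3(BJ)/def2-SVP; each reaction energy is taken between the minima at the two ends of the path. The reaction energy of this step is -23.6 kcal/mol at M06-2X/def2-TZVP, -26.1 kcal/mol at ωB97M-V/def2-TZVP: the reaction energy shifts by -2.5 kcal/mol. Over 38 counted steps of this class, the same change of level shifts the reaction energy by -2.5 kcal/mol in the median, by -2.6 kcal/mol to -2.3 kcal/mol in eight of ten; among those counted, this step lies inside that span. For a further step in this class, the reaction energy at ωB97M-V/def2-TZVP is estimated as the one at M06-2X/def2-TZVP less 2.5 kcal/mol; the margin is 0.2 kcal/mol, as far as that span reaches from the median; the margin is on the shift between the two levels alone, not on how accurate either level is. Worked on this step, -23.6 kcal/mol less 2.5 kcal/mol makes -26.1 kcal/mol: the value at ωB97M-V/def2-TZVP, to the tenth.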